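Notes to self on this one: `C/[N:5]=[N+:6](\C)[N-:2]C(=O)C(F)(F)F.CCO[C:1]#[CH:4]>>CCO[C:1]1=[CH:4][N:5](C)[N:6](C)[N:2]1C(=O)C(F)(F)F`.

N5-C4 and N2-C1 are the two bonds to make, and no bond has to break outright. N5 and N2 are the two ends of a nitrogen chain, C4 and C1 the two ends of a triple bond, so the new bonds close a ring of five atoms: C1, C4, N5, N6 and N2.

The nitrogen compound is an open chain of three nitrogens. N5 is double-bonded to N6, N6 carries a formal positive charge, and N2 carries a formal negative charge. A methyl group sits on N5 and another on N6. N2 bears a trifluoroacetyl group, with its carbonyl carbon directly on N2.

The other molecule is ethoxyacetylene. The ethoxy oxygen sits on C1, and C4 carries a hydrogen.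

As the ring closes, N5-N6 drops to a single bond and C4-C1 drops from a triple to a double bond. The formal charges on N6 and N2 are gone. The product is a neutral ring in which each of the three nitrogens has three single bonds, and C1 and C4 share the ring's one double bond.

47 reactions that we have computed ourselves make up a card (the numbers of one class's reactions, counted together) of this reaction's class: each is, as drawn, a 1,3-dipolar cycloaddition of an azimine to an alkyne; without exception they pair an azimine that bears methyl groups on its middle nitrogen and one end nitrogen and a group on the other, with a terminal alkyne; for each the path counted is the one that bonds the substituted carbon of the alkyne to the end nitrogen of the dipole that bears no methyl group; they have 15 to 19 non-hydrogen atoms in all. Measured from the separated molecules, every barrier here is an electronic energy at ωB97M-V/def2-TZVP//B3LYP-D3(BJ)/def2-SVP in the gas phase. On the card the middle eight tenths of the barriers run from 11.3 kcal/mol to 17.7 kcal/mol, around a median of 15.1 kcal/mol. On its own members, one left out at a time, the card's estimate errs by 2.4 kcal/mol on the mean and stays within two kcal/mol for 51% of them. The card's estimate for this reaction, made without it, comes to 15.2 kcal/mol. The barrier that the calculation finds for this reaction is 11.6 kcal/mol. The range of eight in ten of the card's barriers has this one inside it. At 3.6 kcal/mol too high, the estimate's miss is larger than the card's mean error of 2.4 kcal/mol. At the saddle point, for N5-C4 the card's middle eight tenths run from 1.96 Å to 2.06 Å, the card's estimate is 2.01 Å, the calculated length 2.07 Å; for N2-C1 the card's middle eight tenths run from 2.24 Å to 2.46 Å, the card's estimate is 2.33 Å, the calculated length 2.40 Å. N2-C1 is the longer of the two forming bonds in the card's estimate and in the calculation alike.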